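In `C[C:7](C)([C:2]#[CH:6])[O:1][S@:8](=O)C(F)F>>C[C:7](C)=[C:2]=[CH:6][S:8](=O)(C(F)F)=[O:1]`, the bond C6-S8 has to be made and the bond C7-O1 has to be broken. As drawn, from left to right, this step is a [2,3] rearrangement of a propargyl sulfinate to an allenyl sulfone. In the reactant `[CH:6]#[C:2][C:7](C)(C)[O:1][S@:8](=O)C(F)F`, C7 is a tertiary carbon bearing two methyl groups, O1 and the alkyne carbon C2. The alkyne ends in C6, which carries one hydrogen. O1 links C7 to S8, a stereogenic sulfur that also bears a doubly bonded oxygen and a difluoromethyl group. At the saddle point the reacting atoms O1, S8, C6, C2 and C7 form a ring of five atoms. The product `C[C:7](C)=[C:2]=[CH:6][S:8](=O)(=[O:1])C(F)F` is an allene: C2-C7 rises to a double bond, and C6-C2, a triple bond in the reactant, is a double bond here. C7 now bears the two methyl groups and its double bond to C2, and C6 bears its hydrogen and S8. O1-S8 rises to a double bond, which gives S8 two doubly bonded oxygens beside the difluoromethyl group and C6. The geometries come from B3LYP-D3(BJ)/def2-SVP; the barriers, electronic energies in the gas phase, count from the reactant at its lowest located minimum. -1.8 kcal/mol: by so much this step's barrier moves from M06-2X/def2-TZVP, 32.3 kcal/mol, to ωB97M-V/def2-TZVP, 30.5 kcal/mol. The median move among 85 steps of its class computed alike is -2.7 kcal/mol; between -3.8 kcal/mol and -1.9 kcal/mol fall eight of ten moves: this step lies over the upper end of that span. What carries over to a next step computed alike is the barrier at M06-2X/def2-TZVP plus the class's median, with an allowance of 1.1 kcal/mol, as an estimate of the barrier at ωB97M-V/def2-TZVP: for eight of ten or more of the counted steps the allowance was enough. The bare distance between this step's two barriers is 1.8 kcal/mol; counting the median in, the sum is 29.6 kcal/mol, the distance 0.9 kcal/mol: within the allowance; that allowance is the span's longer side from the median: a step can lie beyond the end nearer the median and within the allowance. This step is not among the 85 steps counted.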